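Ring to keep in view: the five reacting atoms at the saddle point of `C=C/[CH:1]=[N+:8](/C)[O-:3].CC/[CH:9]=[N:2]/C>>C=C[C@@H:1]1[N:8](C)[O:3][N:2](C)[C@H:9]1CC`. As drawn, from left to right, this step is a 1,3-dipolar cycloaddition of a nitrone to an imine. This way round is one of two ways in which these two partners could add; calculation alone does not settle which way such partners take in an experiment.

Reading the left side: C1 is double-bonded to N8 and carries the vinyl group, while N8 carries a methyl group and O3. In the partner, C9 carries the ethyl group and is double-bonded to N2, which carries a methyl group. Two bonds form, C1-C9 and O3-N2. C1-N8 and C9-N2 each drop to a single bond. The drawn product has a five-membered ring running C1, N8, O3, N2, C9, and the formal charges on N8 and O3 are gone.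

The saddle point is endo. It and the minima on both sides were optimised at B3LYP-D3(BJ)/def2-SVP, in gas phase. Every other level below is a single point on those structures. Open questions for me: how high is the barrier, what is the reaction energy, and how far does each number differ from level to level?

Convention for these notes: energies are given in electronic energy at B3LYP-D3(BJ)/def2-SVP in the gas phase and a barrier is counted from the separated molecules, unless something else is named. The starting value is a barrier of 24.5 kcal/mol above the separated molecules, in electronic energy at B3LYP-D3(BJ)/def2-SVP in the gas phase. The step comes with a reaction energy that comes to 9.4 kcal/mol between the separate, relaxed molecules of the two sides, in electronic energy at B3LYP-D3(BJ)/def2-SVP in the gas phase.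

Now one functional at a time, beginning with the same functional on another basis set. The single point there yields a barrier of 30.2 kcal/mol above the separated molecules, in electronic energy at B3LYP-D3(BJ)/def2-TZVP//B3LYP-D3(BJ)/def2-SVP in the gas phase. Beside it stands a reaction energy that comes to 15.3 kcal/mol between the separate, relaxed molecules of the two sides, in electronic energy at B3LYP-D3(BJ)/def2-TZVP//B3LYP-D3(BJ)/def2-SVP in the gas phase. Going from B3LYP-D3(BJ)/def2-SVP to B3LYP-D3(BJ)/def2-TZVP//B3LYP-D3(BJ)/def2-SVP, in electronic energy in the gas phase, raises the barrier, counted from the separated molecules, by 5.7 kcal/mol.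

Second functional, on the starting basis set. Its single point comes to a barrier of 22.5 kcal/mol above the separated molecules, in electronic energy at PBE0-D3(BJ)/def2-SVP//B3LYP-D3(BJ)/def2-SVP in the gas phase. For the two sides I note a reaction energy that comes to 3.0 kcal/mol between the separate, relaxed molecules of the two sides, in electronic energy at PBE0-D3(BJ)/def2-SVP//B3LYP-D3(BJ)/def2-SVP in the gas phase. Going from B3LYP-D3(BJ)/def2-SVP to PBE0-D3(BJ)/def2-SVP//B3LYP-D3(BJ)/def2-SVP, in electronic energy in the gas phase, lowers the barrier, counted from the separated molecules, by 2.0 kcal/mol.

Then a third functional, on two basis sets in turn. The entry for the first of them is a barrier of 25.3 kcal/mol above the separated molecules, in electronic energy at M06-2X/6-31G(d)//B3LYP-D3(BJ)/def2-SVP in the gas phase. With it goes a reaction energy that comes to -0.9 kcal/mol between the separate, relaxed molecules of the two sides, in electronic energy at M06-2X/6-31G(d)//B3LYP-D3(BJ)/def2-SVP in the gas phase. Going from B3LYP-D3(BJ)/def2-SVP to M06-2X/6-31G(d)//B3LYP-D3(BJ)/def2-SVP, in electronic energy in the gas phase, moves the barrier, counted from the separated molecules, by 0.8 kcal/mol: the two values count as about the same. On the second basis set the calculation has a barrier of 31.3 kcal/mol above the separated molecules, in electronic energy at M06-2X/def2-TZVP//B3LYP-D3(BJ)/def2-SVP in the gas phase. Its partner entry is a reaction energy that comes to 6.0 kcal/mol between the separate, relaxed molecules of the two sides, in electronic energy at M06-2X/def2-TZVP//B3LYP-D3(BJ)/def2-SVP in the gas phase. Going from B3LYP-D3(BJ)/def2-SVP to M06-2X/def2-TZVP//B3LYP-D3(BJ)/def2-SVP, in electronic energy in the gas phase, raises the barrier, counted from the separated molecules, by 6.8 kcal/mol.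

Last comes a fourth functional. Its single point delivers a barrier of 28.5 kcal/mol above the separated molecules, in electronic energy at ωB97M-V/def2-TZVP//B3LYP-D3(BJ)/def2-SVP in the gas phase. The two sides come with a reaction energy that comes to 2.8 kcal/mol between the separate, relaxed molecules of the two sides, in electronic energy at ωB97M-V/def2-TZVP//B3LYP-D3(BJ)/def2-SVP in the gas phase. Going from B3LYP-D3(BJ)/def2-SVP to ωB97M-V/def2-TZVP//B3LYP-D3(BJ)/def2-SVP, in electronic energy in the gas phase, raises the barrier, counted from the separated molecules, by 4.0 kcal/mol.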